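Bonds to track in `CCC[C:2]#[C:5][CH2:9][N+:4](C)(C)[O-:6]>>CCC[C:2](=[C:5]=[CH2:9])[O:6][N:4](C)C`: C2-O6 forms and C9-N4 breaks. As drawn, from left to right, this step is a [2,3] shift of propargylamine N-oxides to O-allenyl hydroxylamines.

The reactant is an open chain with one carbon-carbon triple bond, C2-C5. C2 carries a propyl group. C5 carries the methylene carbon C9, and C9 is joined to N4. N4 is a quaternary nitrogen with a formal positive charge, and its four substituents are C9, two methyl groups and O6. O6 is bonded to N4 alone and carries the formal negative charge. In the reactant, O6 and C2 are linked only through N4, C9 and C5. The new bond joins O6 to C2, the alkyne carbon that bears the propyl group. Loss of C9-N4 takes N4 off the carbon chain. C2-C5, triple in the reactant, is a double bond in the product, and C5-C9 rises to a double bond. The product is an allene running from C2 through C5 to C9, with C9 as a methylene end. C2 now bears O6 beside its propyl group, and O6 links C2 to N4, a neutral nitrogen bearing two methyl groups.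

Harmonic frequencies, geometries and energies all come from B3LYP-D3(BJ)/def2-SVP, gas phase; both barriers are heights above the reactant at its lowest located minimum; throughout this class one molecule passes through the saddle point. Zero-point energy is what a molecule's vibrations keep at absolute zero; a barrier takes in its change from starting point to saddle point. This step's barrier is 13.4 kcal/mol in electronic energy and 11.6 kcal/mol with zero-point energy: a correction of -1.8 kcal/mol. In the 36 steps counted for this class the median correction is -1.7 kcal/mol, four in five from -1.8 kcal/mol to -1.6 kcal/mol; this step's correction lies at the lower end of that range. Expect a further step's barrier with zero-point energy to be its electronic barrier less 1.7 kcal/mol, with a margin of 0.1 kcal/mol, as in at least four of five counted steps of the class. Tried on this step: 13.4 kcal/mol with 1.7 kcal/mol taken off comes to 11.7 kcal/mol; the calculation gives 11.6 kcal/mol: 0.1 kcal/mol off, inside the margin. With the geometries unchanged, a better level, ωB97M-V/def2-TZVP, gives this step an electronic barrier of 23.0 kcal/mol.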